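Let us get the drawing on the board before anything else: `Br[C:5]([CH:3]=[CH2:7])=[CH2:6].CSC1=CC(=O)[CH:1]=[CH:2]C1=O>>CSC1=CC(=O)[C@H:1]2[CH2:7][CH:3]=[C:5](Br)[CH2:6][C@H:2]2C1=O`. Two bonds have to be made, C7-C1 and C6-C2. We break no bond outright here: C7-C3 drops to a single bond, C5-C6 drops to a single bond and C1-C2 drops to a single bond, while C3-C5 rises to a double bond. As drawn, from left to right, this step is a Diels-Alder reaction.

Now we read the partners. In `[CH2:7]=[CH:3][C:5](=[CH2:6])Br` the bromine sits on C5, in the chain C7, C3, C5, C6. In `CSC1=CC(=O)[CH:1]=[CH:2]C1=O` C1 and C2 belong to a six-membered ring, each of them bonded to a carbonyl carbon, and the methylthio group stands on another ring carbon. Once C7 is joined to C1 and C6 to C2, a new six-membered ring shares C1-C2 with the old one, and the bromine stays on C5.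

Between the two sides the calculation locates a saddle point. There the reacting atoms form a ring of six atoms in an endo shape: the rest of the dienophile's ring, the ring that holds C1 and C2, points towards the diene's two inner carbons, C3 and C5. The saddle point and the minima on both sides were optimised at B3LYP-D3(BJ)/def2-SVP in the gas phase, and every other level we look at is a single point on those geometries.

So what is open? How high is the barrier at that level, what does the reaction energy come to, and how far do the numbers differ from level to level? What follows is electronic energy at B3LYP-D3(BJ)/def2-SVP in the gas phase, with each barrier counted from the separated molecules, wherever nothing else is named. For this step the calculation finds a 5.7 kcal/mol barrier at B3LYP-D3(BJ)/def2-SVP in the gas phase, in electronic energy, above the separated molecules. For the whole step we write down a -44.7 kcal/mol reaction energy at B3LYP-D3(BJ)/def2-SVP in the gas phase, in electronic energy, between the separate, relaxed molecules of the two sides.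

We change the basis set now and take B3LYP-D3(BJ)/6-31G(d). This single point yields a 5.8 kcal/mol barrier at B3LYP-D3(BJ)/6-31G(d)//B3LYP-D3(BJ)/def2-SVP in the gas phase, in electronic energy, above the separated molecules. For the whole step it yields a -44.2 kcal/mol reaction energy at B3LYP-D3(BJ)/6-31G(d)//B3LYP-D3(BJ)/def2-SVP in the gas phase, in electronic energy, between the separate, relaxed molecules of the two sides. And the shift? With B3LYP-D3(BJ)/def2-SVP as the reference, B3LYP-D3(BJ)/6-31G(d)//B3LYP-D3(BJ)/def2-SVP moves the barrier, counted from the separated molecules, by no more than 0.1 kcal/mol, in electronic energy in the gas phase: the two values count as about the same.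

Then we change the functional and take PBE0-D3(BJ)/def2-SVP. Here the step has a 4.0 kcal/mol barrier at PBE0-D3(BJ)/def2-SVP//B3LYP-D3(BJ)/def2-SVP in the gas phase, in electronic energy, above the separated molecules. Its two sides are separated by a -55.6 kcal/mol reaction energy at PBE0-D3(BJ)/def2-SVP//B3LYP-D3(BJ)/def2-SVP in the gas phase, in electronic energy, between the separate, relaxed molecules of the two sides. We close the board with the shift at this level: with B3LYP-D3(BJ)/def2-SVP as the reference, PBE0-D3(BJ)/def2-SVP//B3LYP-D3(BJ)/def2-SVP gives a barrier, counted from the separated molecules, that is 1.7 kcal/mol lower, in electronic energy in the gas phase. Outside that comparison, ωB97M-V/def2-TZVP, which benchmarks usually find more accurate, gives this step a barrier of 13.1 kcal/mol and a reaction energy of -46.0 kcal/mol on the same geometries.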